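`C[C:7](=[O:3])[C:10](c1ccncc1)=[C:4]=[O:6].C[C:5]#[CH:9]>>C[c:7]1[o:3][c:5](C)[cH:9][c:4](=[O:6])[c:10]1-c1ccncc1`

`COC[C:10](=[C:4]=[O:6])[C:7](C)=[O:3].C[C:5]#[CH:9]>>COC[c:10]1[c:4](=[O:6])[cH:9][c:5](C)[o:3][c:7]1C`

The two reactions drawn here belong to one class: read from left to right, each is a [4+2] cycloaddition of an alpha-oxoketene with an alkyne to a 4H-pyran-4-one.

In the 4-pyridyl member and the methoxymethyl member alike, the partner is propyne, with a methyl group on C5 and a hydrogen atom on C9. The reacting frame of the alpha-oxoketene is also shared: an acetyl group, made up of C7, its methyl group and the carbonyl oxygen O3, stands on C10, and C10 is doubly bonded to C4, the ketene carbon that is doubly bonded to O6. Two bonds form in each reaction: O3-C5 joins the carbonyl oxygen to the alkyne carbon bearing the methyl group, and C4-C9 joins the ketene carbon to the alkyne carbon bearing the hydrogen atom. No bond breaks as drawn. C7-C10 rises to a double bond, O3-C7 and C10-C4 each drop to a single bond, and C5-C9 becomes a double bond of the new ring. The one group that differs stands on C10. In the 4-pyridyl member it is a pyridine ring, joined through the carbon opposite its nitrogen; in the methoxymethyl member it is a methylene carbon carrying a methoxy group. C10 lies at neither end of a forming bond, and it is directly bonded to C4, an end of C4-C9. Each product contains a six-membered ring with one oxygen atom. That ring runs through O3, C5, C9, C4, C10 and C7, with O6 as a carbonyl oxygen on C4, methyl groups on C5 and C7, and the varied group on C10.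

The barriers are told in electronic energy, in the gas phase; two barriers that lie 1.0 kcal/mol or less apart count as too close to call; for either member a barrier is the height above the separated molecules; the energies at both levels rest on the geometries optimised at B3LYP-D3(BJ)/def2-SVP. At B3LYP/def2-SVP the calculation gives 20.5 kcal/mol for the 4-pyridyl member and 19.4 kcal/mol for the methoxymethyl member; between the two lies a gap of 1.1 kcal/mol, the methoxymethyl member being the lower. At B3LYP-D3(BJ)/def2-SVP, the 4-pyridyl member has a barrier of 14.2 kcal/mol and the methoxymethyl member one of 13.4 kcal/mol: the two lie 0.8 kcal/mol apart, too close to call. Set against B3LYP/def2-SVP, B3LYP-D3(BJ)/def2-SVP moves the 4-pyridyl member's barrier by -6.3 kcal/mol and the methoxymethyl member's by -6.0 kcal/mol; taken as the methoxymethyl member's barrier less the 4-pyridyl member's, the gap is -1.1 kcal/mol at B3LYP/def2-SVP and -0.8 kcal/mol at B3LYP-D3(BJ)/def2-SVP, a move of 0.3 kcal/mol. For the 299 pairs counted in this class, which 216 reactions make up, the median size of a barrier's move is 5.7 kcal/mol, that of a gap's move 0.3 kcal/mol; 0.6 kcal/mol or less holds for eight of ten gaps; 177 of the pairs have a gap that is called at B3LYP/def2-SVP: at B3LYP-D3(BJ)/def2-SVP the order is kept in 172 of these, turned round in none and too close to call in 5; the count holds this pair too. As for a further pair of this class, the gap at B3LYP-D3(BJ)/def2-SVP is usually found within 0.6 kcal/mol of the gap at B3LYP/def2-SVP; against a gap's 0.3 kcal/mol, a barrier's own median move is 5.7 kcal/mol: twice as much or more; these numbers leave aside how near either level comes to the truth. Worked on this pair: a move of 0.3 kcal/mol, within the 0.6 kcal/mol that eight of ten keep; the pair's order, called at B3LYP/def2-SVP, comes too close to call at B3LYP-D3(BJ)/def2-SVP.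

How often such an estimate holds was counted on some computed cases of the class; for further cases it may hold less often.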